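`[BH3-:5][NH3+:4].CC(C)(c1ccco1)[CH:2]=[O:7]>>[BH2:5][NH2:4].CC(C)(c1ccco1)[CH2:2][OH:7]`

`[BH3-:5][NH3+:4].CC(C)(Br)[CH:2]=[O:7]>>[BH2:5][NH2:4].CC(C)(Br)[CH2:2][OH:7]`

The two reactions shown share their class: either one, taken from left to right as drawn, is a transfer of two hydrogens from an amine borane to a carbonyl group.

One group separates the two reactions: the 2-furyl member carries a 2-furyl group where the bromo member carries a bromine atom. On the left-hand side of each reaction stand two molecules. The amine borane has H5 on boron B5 and H4 on nitrogen N4, and the aldehyde has its carbonyl carbon C2 double-bonded to O7. On the right-hand side stand a molecule in which B5 and N4 bear two hydrogens each, and a primary alcohol with its hydroxyl group on C2. In both reactions, the right-hand side has two bonds that the left-hand side lacks, H5-C2 and H4-O7. Two bonds of the left-hand side are gone, B5-H5 and H4-N4. C2-O7 drops to a single bond. The changed group stands on none of the atoms whose bonds change. On both sides of each reaction it sits on the unlabelled carbon bonded to C2, and so next to C2. The 2-furyl group is attached to that carbon through a carbon of its five-membered ring, and the bromine atom is attached to it directly.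

Reaction energies are ranked with their signs, the more negative being the lower, and not ranked at 1.0 kcal/mol or less apart; what is compared throughout is the reaction energy at B3LYP-D3(BJ)/def2-SVP in the gas phase; the same structures, optimised at B3LYP-D3(BJ)/def2-SVP, are used for both kinds of energy, and the harmonic frequencies come from that level; one definition serves both members: right-hand side less left-hand side, taken between the separate, relaxed molecules of the two sides; free energy is meant at 298.15 K, with each molecule as an ideal gas at 1 atm.

The 2-furyl member has a reaction energy of -23.9 kcal/mol in electronic energy, the bromo member one of -25.3 kcal/mol: a difference of 1.4 kcal/mol, and the bromo member lies lower.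

In free energy the 2-furyl member shows a reaction energy of -21.2 kcal/mol, the bromo member one of -23.1 kcal/mol: the bromo member is lower in reaction energy by 1.9 kcal/mol.

The difference, the bromo member's reaction energy less the 2-furyl member's, is what a formal exchange would cost or give: the bromo member's reaction forwards together with the 2-furyl member's backwards.

The step from electronic energy to free energy changes the reaction energy of the 2-furyl member by +2.7 kcal/mol and that of the bromo member by +2.2 kcal/mol; with its sign, the difference is -1.4 kcal/mol before and -1.9 kcal/mol after the change, 0.5 kcal/mol apart.

In this class, where 271 pairs of 249 reactions are counted, this change of the kind of energy shifts a reaction energy by 2.0 kcal/mol and the difference within a pair by 0.4 kcal/mol, median sizes; in eight pairs out of ten the difference changes by at most 0.8 kcal/mol; ranking is possible in electronic energy for 198 pairs: in free energy the ranking comes out the same in 184, opposite in none, too close to call in 14; that count includes this pair.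

Given a further pair from this class, estimate the difference in free energy by the one in electronic energy; eight times out of ten the two lie within 0.8 kcal/mol; in 184 of the 198 ranked pairs the lower member stays the same; the 0.4 kcal/mol of a difference compares with 2.0 kcal/mol for a reaction energy on its own: at least double; the 0.8 kcal/mol reflects how the differences scatter, not how accurate the harmonic treatment is.

Held against that rule, this pair's difference changes by 0.5 kcal/mol, within the rule's 0.8 kcal/mol; the ranking is the same both times: the bromo member lies lower in electronic energy and in free energy.

How often such an estimate holds was counted on some computed cases of the class; for further cases it may hold less often.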